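In the drawn reaction `[N:2](/c1ccc(F)cc1)=[CH:4]\c1sccc1-n1cccc1.C1C[C@@H]([C:10](=O)[OH:1])[N:6](C1)[C:3]1CCCC[CH:9]=1>>c1(F)ccc(cc1)[NH:2][C@H:4]([C@@H:9]1/[C:3](=[N+:6]2/CCC[C@H]2[C:10]([O-:1])=O)CCCC1)c1sccc1-n1cccc1`, the imine carbon C4 carries a thiophene ring, which itself bears a pyrrole ring on the adjacent ring carbon, and the imine nitrogen N2 carries a fluorophenyl ring. In the enamine partner, the double bond C3-C9 belongs to a cyclohexene ring, and C3 is bonded to the ring nitrogen N6 of the proline unit. The ring carbon next to N6 bears the carboxylic acid group, whose oxygen O1 holds the hydrogen H1. The drawing shows an addition of a proline enamine to an imine. Between the two sides of the drawing, C4-C9 forms, N2-H1 forms and H1-O1 breaks. C3-C9 and N2-C4 each drop to a single bond, and N6-C3 turns into a double bond. The product carries a positive formal charge on N6 and a negative one on O1.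

How high is the barrier of this step, and what becomes of that number when the kind of energy or the zero of the count is changed? In what follows, gas-phase electronic energy is meant, measured from the separate molecules, except where stated. Energies and geometries are those of OrbMol v2 (a neural network potential). The computed step has a barrier that comes to 10.5 kcal/mol above the separated molecules, in electronic energy. The barrier belongs to one starting conformer.

In the treatment of low modes after Grimme, the entropy of each vibration lies between that of a harmonic oscillator and that of a free rotor, and the softer the vibration, the closer it comes to the rotor, while zero-point energy and enthalpy stay harmonic. The barrier measured from the isolated molecules grows by 17.6 kcal/mol when free energy (1 atm, 298 K, low modes after Grimme) is used instead of electronic energy. The same saddle point carries a barrier that comes to 28.1 kcal/mol above the isolated molecules, in free energy.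

From which zero is the barrier counted? Two partners offer a second zero, and the saddle point has a barrier that comes to 26.1 kcal/mol above the complex of the two partners, in electronic energy. The electronic barrier is 15.6 kcal/mol higher from the complex of both partners than from the separated molecules. In free energy, this step shows a barrier that comes to 27.7 kcal/mol above the partners' complex, in free energy.

What separates the two sides of the step? The calculation finds a 3.9 kcal/mol reaction energy from the first minimum to the last (the zero here is the complex, not the isolated molecules), in electronic energy. The potential was built to copy ωB97M-V with def2-TZVPD. A fit to DFT on similar steps lowered the energy of the saddle point by three tenths of a kcal/mol. Zero-point energy is left out of the electronic energies, and a hydrogen moves in this step.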